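Look first at what sits on the reacting atoms in `CC(C)[N:4]=[N+:6]=[N-:3].c1cc([C:1]#[CH:9])co1>>CC(C)[n:4]1[n:6][n:3][c:1](-c2ccoc2)[cH:9]1`. You see an isopropyl group on N4, a furan ring on C1 and a lone hydrogen on C9. N6 stands in the middle of the azide chain, and N3 is its free end. Which bonds must form? Two new ones, N4-C9 and N3-C1, and the product carries a ring of five atoms.

As drawn, from left to right, this step is a 1,3-dipolar cycloaddition of an azide to an alkyne.

What would you forecast from these structures alone? The forecaster reasoned that neither partner carries a strong activating group. It reasoned that the cost should come mainly from bending the linear azide and alkyne into the ring geometry. The conjugating furan ring should trim the barrier slightly. The reaction energy should be negative, since two strong sigma bonds and an aromatic ring should replace weaker pi bonds.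

Now you need a convention. Here the level is ωB97M-V/def2-TZVP//B3LYP-D3(BJ)/def2-SVP in the gas phase, energies are told in electronic energy and a barrier is measured from the separated molecules, save where something else is named.

So how high is the barrier? The climb comes out as a 19.4 kcal/mol barrier at ωB97M-V/def2-TZVP//B3LYP-D3(BJ)/def2-SVP in the gas phase, in electronic energy, above the separated molecules. The blind forecast of 25.0 kcal/mol for the barrier in electronic energy above the separated molecules at ωB97M-V/def2-TZVP//B3LYP-D3(BJ)/def2-SVP in the gas phase proved 5.6 kcal/mol too high.

But from where do you count? The minimum at the reactant end of the path is the complex of the two partners. The same saddle point carries a 22.9 kcal/mol barrier at ωB97M-V/def2-TZVP//B3LYP-D3(BJ)/def2-SVP in the gas phase, in electronic energy, above the complex of the two partners. Counted from the complex of the two partners the barrier in electronic energy at B3LYP-D3(BJ)/def2-SVP in the gas phase is 5.5 kcal/mol higher than counted from the separated molecules. The depth of the complex is no sharp number here: in a double-zeta basis close partners borrow each other's basis functions, and that lowers both the complex and the transition state by a few kcal/mol against the separated molecules.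

Now keep the structures and change the method. What happens to the number? With the saddle point and the minima on both sides kept as optimised at B3LYP-D3(BJ)/def2-SVP, the barrier in electronic energy above the separated molecules in the gas phase comes to 13.6 kcal/mol at B3LYP-D3(BJ)/def2-SVP, 21.7 kcal/mol at M06-2X/def2-TZVP, 13.4 kcal/mol at PBE0-D3(BJ)/def2-SVP, 21.7 kcal/mol at ωB97X-D/def2-TZVP and 19.4 kcal/mol at ωB97M-V/def2-TZVP. Take the shifts one at a time. Set against B3LYP-D3(BJ)/def2-SVP, M06-2X/def2-TZVP//B3LYP-D3(BJ)/def2-SVP raises the barrier, counted from the separated molecules, by 8.1 kcal/mol; both barriers are in electronic energy in the gas phase. Next comes a second comparison: set against B3LYP-D3(BJ)/def2-SVP, ωB97X-D/def2-TZVP//B3LYP-D3(BJ)/def2-SVP raises the barrier, counted from the separated molecules, by 8.1 kcal/mol; both barriers are in electronic energy in the gas phase. And a third: set against B3LYP-D3(BJ)/def2-SVP, PBE0-D3(BJ)/def2-SVP//B3LYP-D3(BJ)/def2-SVP moves the barrier, counted from the separated molecules, by 0.2 kcal/mol: the two values count as about the same; both barriers are in electronic energy in the gas phase.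

Last, surround the molecules with a continuum. Going from the gas phase to a conductor-like polarizable continuum model of acetonitrile at B3LYP-D3(BJ)/def2-SVP, in electronic energy, raises the barrier, counted from the separated molecules, by 1.8 kcal/mol; going from the gas phase to the SMD (solvation model based on density) continuum model of acetonitrile at B3LYP-D3(BJ)/def2-SVP, in electronic energy, moves the barrier, counted from the separated molecules, by 0.5 kcal/mol: the two values count as about the same. One more pair follows: going from the gas phase to a conductor-like polarizable continuum model of toluene at B3LYP-D3(BJ)/def2-SVP, in electronic energy, raises the barrier, counted from the separated molecules, by 1.1 kcal/mol; going from the gas phase to the SMD (solvation model based on density) continuum model of toluene at B3LYP-D3(BJ)/def2-SVP, in electronic energy, moves the barrier, counted from the separated molecules, by 0.3 kcal/mol: the two values count as about the same.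

Where does the step lead? The path ends with a -71.4 kcal/mol reaction energy at ωB97M-V/def2-TZVP//B3LYP-D3(BJ)/def2-SVP in the gas phase, in electronic energy, between the minima at the two ends of the path. The geometry's own method yields a -69.4 kcal/mol reaction energy at B3LYP-D3(BJ)/def2-SVP in the gas phase, in electronic energy, between the minima at the two ends of the path. The step also shows a -75.0 kcal/mol reaction energy at ωB97M-V/def2-TZVP//B3LYP-D3(BJ)/def2-SVP in the gas phase, in electronic energy, between the separate, relaxed molecules of the two sides. The blind forecast of -62.0 kcal/mol for the reaction energy in electronic energy between the separate, relaxed molecules of the two sides at ωB97M-V/def2-TZVP//B3LYP-D3(BJ)/def2-SVP in the gas phase proved 13.0 kcal/mol too high.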